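`CC(C)/[CH:4]=[S+:1]/[O-:2].C[C:3]#[CH:7]`

Start with the drawing. C4 carries an isopropyl group and one hydrogen, and it is double-bonded to S1, which carries O2; formally S1 is positive and O2 negative. The alkyne is propyne: C3 carries the methyl group and C7 carries the terminal hydrogen. The step as drawn is `CC(C)/[CH:4]=[S+:1]/[O-:2].C[C:3]#[CH:7]>>CC(C)[C@H:4]1[S:1][O:2][C:3](C)=[CH:7]1`. The step drawn here, read from left to right, is a 1,3-dipolar cycloaddition of a sulfine (a thiocarbonyl oxide) to an alkyne.

Two bonds form. C4-C7 closes between the isopropyl-bearing carbon and the terminal alkyne carbon, and O2-C3 forms between the oxygen and the methyl-bearing carbon. C4-S1 drops to a single bond. The product is a ring of five atoms, C4, S1, O2, C3 and C7, with a double bond between C3 and C7 and the isopropyl group on the new stereocentre at C4.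

How hard should this be? The forecaster judged the sulfine a moderately reactive dipole, and it judged alkynes poorer partners than alkenes. The forecaster reasoned that an unactivated alkyne with a methyl donor would push the barrier up further. And how much energy should come out? The forecaster reasoned that one pi bond of the alkyne and the carbon-sulfur pi bond would turn into two new single bonds. It expected a clearly exothermic step, but it expected less energy than from alkene additions ending in saturated rings, a mistaken comparison, since additions to alkynes generally release more energy than the matching additions to alkenes. On that mistaken view, the forecaster reasoned that the double bond in the ring, along with a weak sulfur-oxygen single bond, would hold the figure back.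

Now to the calculation. The level is ωB97M-V/def2-TZVP//B3LYP-D3(BJ)/def2-SVP in the gas phase and the energies are given in electronic energy, unless something else is named; a barrier is counted from the separated molecules. The step needs a barrier in electronic energy above the separated molecules at ωB97M-V/def2-TZVP//B3LYP-D3(BJ)/def2-SVP in the gas phase that comes to 20.9 kcal/mol. The blind forecast of 22.0 kcal/mol for the barrier in electronic energy above the separated molecules at ωB97M-V/def2-TZVP//B3LYP-D3(BJ)/def2-SVP in the gas phase lies 1.1 kcal/mol over the calculated value and counts as a hit.

The count can also start elsewhere. From there the calculation has a barrier in electronic energy above the complex of the two partners at ωB97M-V/def2-TZVP//B3LYP-D3(BJ)/def2-SVP in the gas phase that comes to 24.4 kcal/mol. The gap between the two zeros can also be read at the level that produced the structures. Counted from the complex of the two partners the barrier in electronic energy at B3LYP-D3(BJ)/def2-SVP in the gas phase is 6.4 kcal/mol higher than counted from the separated molecules. The depth of the complex is no sharp number here: in a double-zeta basis close partners borrow each other's basis functions, and that lowers both the complex and the transition state by a few kcal/mol against the separated molecules.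

Now go back to the separated molecules as the zero and change the method used for the energies. Keeping the structures of the saddle point and of the minima on both sides as B3LYP-D3(BJ)/def2-SVP gave them, the barrier in electronic energy above the separated molecules in the gas phase is 10.7 kcal/mol at B3LYP-D3(BJ)/def2-SVP, 17.4 kcal/mol at B3LYP/6-31G(d), 17.0 kcal/mol at PBE0-D3(BJ)/def2-TZVP, 15.6 kcal/mol at ωB97X-D/def2-SVP and 20.9 kcal/mol at ωB97M-V/def2-TZVP. Set against the level that produced the structures, in electronic energy in the gas phase, the change from B3LYP-D3(BJ)/def2-SVP to B3LYP/6-31G(d)//B3LYP-D3(BJ)/def2-SVP raises the barrier, counted from the separated molecules, by 6.8 kcal/mol. In electronic energy in the gas phase, the change from B3LYP-D3(BJ)/def2-SVP to PBE0-D3(BJ)/def2-TZVP//B3LYP-D3(BJ)/def2-SVP raises the barrier, counted from the separated molecules, by 6.4 kcal/mol. In electronic energy in the gas phase, the change from B3LYP-D3(BJ)/def2-SVP to ωB97X-D/def2-SVP//B3LYP-D3(BJ)/def2-SVP raises the barrier, counted from the separated molecules, by 4.9 kcal/mol.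

Where does the step lead? The path shows a -50.7 kcal/mol reaction energy in electronic energy between the minima at the two ends of the path at ωB97M-V/def2-TZVP//B3LYP-D3(BJ)/def2-SVP in the gas phase. The same path carries a -60.3 kcal/mol reaction energy in electronic energy between the minima at the two ends of the path at B3LYP-D3(BJ)/def2-SVP in the gas phase. The step as a whole has a -54.2 kcal/mol reaction energy in electronic energy between the separate, relaxed molecules of the two sides at ωB97M-V/def2-TZVP//B3LYP-D3(BJ)/def2-SVP in the gas phase. The blind forecast of -30.0 kcal/mol for the reaction energy in electronic energy between the separate, relaxed molecules of the two sides at ωB97M-V/def2-TZVP//B3LYP-D3(BJ)/def2-SVP in the gas phase lies 24.2 kcal/mol over the calculated value.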